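`COC(=O)[C:7]1=[C:1](Br)[N:9](C)[C:4](=[O:10])[C:3]1=[O:6]>>COC(=O)[C:7](/[C:1](Br)=[N:9]/C)=[C:3]=[O:6].[C-:4]#[O+:10]`

`COC(=O)[C:7]1=[C:1](c2ccccc2F)[N:9](C)[C:4](=[O:10])[C:3]1=[O:6]>>COC(=O)[C:7](/[C:1](c1ccccc1F)=[N:9]/C)=[C:3]=[O:6].[C-:4]#[O+:10]`

One class holds both reactions shown: taken from left to right as drawn, either one is a loss of carbon monoxide from a pyrrole-2,3-dione to an imidoylketene.

One group separates the two reactions: C1 bears a bromine atom in the bromo member and a 2-fluorophenyl ring in the 2-fluorophenyl member. The left-hand side of each reaction holds one molecule, a five-membered ring of C7, C1, N9, C4 and C3. C7 and C1 are joined by a double bond, C7 carries the methyl ester group, N9 carries a methyl group, and C4 and C3 are adjacent carbonyl carbons, with O10 on C4 and O6 on C3. The right-hand side of each holds two molecules: an open-chain imidoylketene containing C7, C1, N9, C3 and O6, and carbon monoxide, made up of C4 and O10. The same bonds change in both members. N9-C4 and C4-C3 break, which opens the ring and detaches C4. N9-C1 rises to a double bond. C3-C7 rises to a double bond. C7-C1 drops to a single bond. C4-O10 becomes the triple bond of carbon monoxide. On both sides the varied group is bonded to C1, an atom whose bonds to N9 and C7 change. C1 is itself no end of a broken bond: it stands next to N9, which is one. The carbon monoxide on the right-hand side holds no part of the group.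

Either member's reaction energy is a difference between the separate, relaxed molecules of the two sides: right-hand side less left-hand side; lower means further towards the negative; at 1.0 kcal/mol or less apart, two reaction energies are too close to call; the four reaction energies are electronic energies, computed for the gas phase; reactants and products keep the structures optimised at B3LYP-D3(BJ)/def2-SVP, at whichever level their energy is computed.

Taken at M06-2X/def2-TZVP, the reaction energy is 22.6 kcal/mol in the bromo member's case and 28.4 kcal/mol in the 2-fluorophenyl member's; the bromo member's reaction energy is the lower of the two, by 5.8 kcal/mol.

At ωB97M-V/def2-TZVP the bromo member shows a reaction energy of 23.3 kcal/mol, the 2-fluorophenyl member one of 28.4 kcal/mol; the bromo member's reaction energy is the lower of the two, by 5.1 kcal/mol.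

On paper, the 2-fluorophenyl member's reaction forwards and the bromo member's backwards add up to an exchange, whose energy is the 2-fluorophenyl member's reaction energy less the bromo member's.

As the level changes, the bromo member's reaction energy shifts by +0.7 kcal/mol, the 2-fluorophenyl member's by 0.0 kcal/mol; the difference reads +5.8 kcal/mol at M06-2X/def2-TZVP and +5.1 kcal/mol at ωB97M-V/def2-TZVP and so changes by 0.7 kcal/mol.

The count for this class covers 252 pairs built from 158 reactions: the median sizes are 0.3 kcal/mol for the shift of a reaction energy and 0.3 kcal/mol for the change of a difference; in eight pairs out of ten the change stays at 0.6 kcal/mol or less; for the 190 pairs that can be ranked at M06-2X/def2-TZVP, the ranking at ωB97M-V/def2-TZVP is the same in 181, reversed in none and too close to call in 9; this pair is one of the pairs counted for the class.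

If a further pair from the class is to be judged, no correction is applied: the difference at M06-2X/def2-TZVP is taken over at ωB97M-V/def2-TZVP, and eight times out of ten that misses by 0.6 kcal/mol or less; the ranking is kept in 181 of 190 ranked pairs; in this class one reaction energy alone shifts no more than a difference changes: 0.3 kcal/mol against 0.3 kcal/mol in the median; agreement between the two settings is counted; the accuracy of either level is a separate matter.

This pair's own difference changes by 0.7 kcal/mol between the two settings, outside the rule's 0.6 kcal/mol; and the bromo member keeps the lower reaction energy from M06-2X/def2-TZVP to ωB97M-V/def2-TZVP.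

How often such an estimate holds was counted on some computed cases of the class; for further cases it may hold less often.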